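`COC(=O)[C:7]1=[CH:4]C[CH:9]=[CH:1]1.C[CH:2]=[O:3]>>COC(=O)[C:7]1=[CH:1][C@@H:9]2C[C@H:4]1[C@H:2](C)[O:3]2`

`C[C:7]1=[CH:4]C[CH:9]=[CH:1]1.C[CH:2]=[O:3]>>C[C:7]1=[CH:1][C@@H:9]2C[C@H:4]1[C@H:2](C)[O:3]2`

The two reactions drawn here belong to one class: read from left to right, each is a hetero-Diels-Alder reaction of a diene with a heterodienophile.

Only one thing differs between the two drawings: the group on C7, a methoxycarbonyl group in the methoxycarbonyl member and a methyl group in the methyl member. Everything else is shared. Each diene is a cyclopentadiene carrying that group, with double bonds C7-C4 and C1-C9, the single bond C7-C1 between them, and a ring methylene linking C4 and C9. The heterodienophile in both is acetaldehyde: carbonyl carbon C2, double-bonded to O3, bears a methyl group of its own. Two bonds form in both members: C4-C2 and C9-O3. Nothing breaks outright. C2-O3 drops to a single bond, C4-C7 drops to a single bond, C1-C9 drops to a single bond, and C7-C1 rises to a double bond. C7 itself takes on no new partner. It sits next to C4, one end of the new C4-C2 bond, and C1 stands between it and C9. Each product is a bridged bicyclic ether: the new ring runs through C4, C2, O3, C9, C1 and C7, the methylene still links C4 and C9, C2 keeps its methyl group, and the varied group stays on C7, now double-bonded to C1.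

Each structure is the one optimised at B3LYP-D3(BJ)/def2-SVP, whatever the level of its energy; both members' barriers are counted from the separated molecules; all barriers here are electronic energies in the gas phase; no lower barrier is named where the two lie within 1.0 kcal/mol.

The methoxycarbonyl member's barrier stands at 17.5 kcal/mol and the methyl member's at 16.9 kcal/mol at B3LYP-D3(BJ)/def2-SVP: 0.6 kcal/mol apart, and so too close to call.

At B3LYP-D3(BJ)/def2-TZVP one finds a barrier of 21.7 kcal/mol for the methoxycarbonyl member and of 20.6 kcal/mol for the methyl member: the methyl member has the lower barrier, by 1.1 kcal/mol.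

The change from B3LYP-D3(BJ)/def2-SVP to B3LYP-D3(BJ)/def2-TZVP moves the methoxycarbonyl member's barrier by +4.2 kcal/mol and the methyl member's by +3.7 kcal/mol; the gap between the two, counted as the methyl member's barrier less the methoxycarbonyl member's, changes from -0.6 kcal/mol to -1.1 kcal/mol, by 0.5 kcal/mol.

Over 509 counted pairs, made of 516 reactions of this class, 3.8 kcal/mol is the median size of a barrier's move and 0.3 kcal/mol that of a gap's; eight of ten gaps move by 0.9 kcal/mol or less; among the 357 pairs with a called gap at B3LYP-D3(BJ)/def2-SVP the order is the same at B3LYP-D3(BJ)/def2-TZVP for 334, the other way round for 1 and too close to call for 22; the count takes in this pair too.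

Should a further pair of this class come up, the gap at B3LYP-D3(BJ)/def2-TZVP is estimated as the gap at B3LYP-D3(BJ)/def2-SVP, plus or minus 0.9 kcal/mol in eight cases of ten; a single barrier is another matter: its median move, 3.8 kcal/mol, is at least twice the gap's, 0.3 kcal/mol; how true either level is lies outside these numbers.

With 0.5 kcal/mol, the move of this pair's gap lies within the allowance of 0.9 kcal/mol; and an order that cannot be called at B3LYP-D3(BJ)/def2-SVP is called at B3LYP-D3(BJ)/def2-TZVP: the lower barrier is the methyl member's.

How often such an estimate holds was counted on some computed cases of the class; for further cases it may hold less often.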